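`C[N+:1](=[CH2:8])[N-:3]C(=O)C(F)(F)F.CC(=O)[C:2](C)=[CH2:5]`

Which bonds, among C8-C5, N3-C2, C8-N1 and C5-C2, have to be made or broken in `C[N+:1](=[CH2:8])[N-:3]C(=O)C(F)(F)F.CC(=O)[C:2](C)=[CH2:5]>>CC(=O)[C@@:2]1(C)[N:3](C(=O)C(F)(F)F)[N:1](C)[CH2:8][CH2:5]1`?

The step drawn here, read from left to right, is a 1,3-dipolar cycloaddition of an azomethine imine to an alkene.

C8-C5 and N3-C2 are the new bonds. C8-N1 drops to a single bond, and C5-C2 drops to a single bond. No bond between two atoms is lost outright.

Which molecule brings the nitrogens? It is an open chain of three reacting atoms, C8, N1 and N3. C8 is a methylene carbon, joined by a double bond to N1. N1 carries the formal positive charge and a methyl group, and a single bond joins it to N3. N3 carries the formal negative charge and a trifluoroacetyl group.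

What does the other partner bring? It brings a double bond between C5 and C2. C5 is a methylene carbon, and C2 carries a methyl group and an acetyl group.

What is the product? It is one molecule made from both partners, and it holds a saturated five-membered ring of two neighbouring nitrogens and three carbons.

What stands at the reacting atoms on the product side? N1 and N3 carry no formal charge. C8 and C5 are ring methylene carbons. C2 bears the methyl group, the acetyl group, N3 and C5, and the product is drawn with one configuration at C2.

One set of geometries, optimised at B3LYP-D3(BJ)/def2-SVP, serves both levels; a reaction energy is the difference between the separate, relaxed molecules of the two sides; electronic energies in the gas phase are used throughout.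

The reaction energy of this step is -43.1 kcal/mol at B3LYP-D3(BJ)/def2-SVP, -32.4 kcal/mol at B3LYP-D3(BJ)/def2-TZVP, a shift of +10.7 kcal/mol.

For this class (238 counted steps), the median shift is +8.8 kcal/mol and eight of ten fall between +8.0 kcal/mol and +10.1 kcal/mol; this step, one of those counted, lies over that span.

As to a further step of the class, the reaction energy at B3LYP-D3(BJ)/def2-TZVP is estimated as the one at B3LYP-D3(BJ)/def2-SVP plus 8.8 kcal/mol; 1.3 kcal/mol is the margin, that span's farthest reach from its median; that margin is on the change of level alone.

Applied to this step, the rule turns -43.1 kcal/mol into -34.3 kcal/mol (plus 8.8 kcal/mol); the value computed at B3LYP-D3(BJ)/def2-TZVP is -32.4 kcal/mol, 1.9 kcal/mol away, outside the margin. This step's reaction energy is better taken from ωB97M-V/def2-TZVP, which on the same geometries gives -43.5 kcal/mol.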